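Bonds to make and break, by atom label, in `C/[C:9]([N:6]=[N+:2]=[N-:7])=[N:3]\c1ccc(C(F)F)cc1>>C[c:9]1[n:6][n:2][n:7][n:3]1-c1ccc(C(F)F)cc1`.

As drawn, from left to right, this step is an azide-tetrazole ring closure.

N3-N7 is the one bond that forms, and no bond is drawn as breaking. Reactant and product are isomers: same atoms, nothing gained or lost. The reactant is an open chain. C9 carries a methyl group, a single bond to N6 and a double bond to N3. N6, N2 and N7 make up the azide unit, with N6 attached to C9, N2 in the middle bearing the formal positive charge, and N7 at the end bearing the formal negative charge. N7 is bonded to N2 alone in the reactant and to both N2 and N3 in the product. N3 carries a benzene ring, with a difluoromethyl group para to N3. The new bond joins the two ends of the chain N3, C9, N6, N2, N7. The product is a neutral five-membered ring of one carbon and four nitrogens, with no formal charges drawn. Writing out one Kekulé form of it, C9-N6 rises to a double bond, and N3-C9 and N2-N6 drop to single bonds. N3 ends up bonded to three atoms: C9, N7 and a carbon of the benzene ring.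

Each barrier stands above the reactant at its lowest located minimum; barriers are told in electronic energy, at B3LYP-D3(BJ)/def2-SVP; the geometries are those optimised in the gas phase, and a solvent model enters by single-point energies on them. From the gas phase to a conductor-like polarizable continuum model of acetonitrile this step's barrier goes from 14.9 kcal/mol to 13.7 kcal/mol, and the shift is -1.2 kcal/mol. Across the 414 steps counted in this class, the barrier shifts by a median of -1.2 kcal/mol, in eight of ten steps by -1.8 kcal/mol to -0.5 kcal/mol; this step belongs to those counted and lies within that span. For a further step that belongs to this class, take 1.2 kcal/mol off its barrier in the gas phase to estimate the one in the conductor-like model of acetonitrile; the margin on that is 0.7 kcal/mol, the span's greatest distance from the median; no error of a continuum model is in that margin, only the spread of the shift; the margin of this class is larger than half of its median shift (0.7 kcal/mol against 1.2 kcal/mol): in eight of ten counted steps the barrier shifts the same way, by -1.8 kcal/mol at one end and -0.5 kcal/mol at the other. Put to this step, the rule gives 14.9 kcal/mol less 1.2 kcal/mol, or 13.7 kcal/mol: to the tenth the barrier computed in the conductor-like model of acetonitrile; had nothing been taken off, 1.2 kcal/mol would lie between the two.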